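On seeing the structures, the forecaster thought of a hydrogen hopping from one ring carbon to its neighbour. The starting ring is `N[c:2]1[cH:1][nH:4]c(O)[cH:7]1`, a five-membered ring with an amino group on C2 and a hydroxyl group two atoms further round. In the step H7 leaves C7 and lands on C2, so C7-H7 breaks and C2-H7 forms. The product as drawn, `N[C@H:2]1[C-:7]=C(O)[NH:4][CH+:1]1`, has four substituents on C2, a formal negative charge on C7 and a formal positive charge on C1, next to the ring nitrogen N4. The three atoms C2, C7 and H7 make up the small ring of the transition state.

The forecaster reasoned that moving H7 would cost the ring its cyclic conjugation and would separate charge inside a small ring. It reasoned that the product should therefore lie a long way above the reactant. The forecaster pictured the hydrogen bridging the two carbons with poor overlap, which it thought would be costly in its own right. From the climb to the product the forecaster inferred that the saddle point should sit toward the product side. It expected the new bond to C2 to be already fairly short there and the old bond to C7 to be clearly stretched. The barrier was expected to be large and close to the energy of the reaction itself. The forecaster judged that the amino and hydroxyl groups would change this picture only slightly.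

Now to what the calculation gives, geometry to begin with. At the start the calculation has C7-H7 at 1.09 Å at the reactant end of the path. The saddle point shows lengths of 1.18 Å for C2-H7 and 1.57 Å for C7-H7 at the transition state, and the bond to C2 ends as C2-H7 at 1.12 Å at the product end of the path. The saddle point carries a single imaginary frequency of 693i cm-1, and of the stretching of the two forming and breaking bonds in the imaginary mode, C7-H7 makes up 93%.

How far have the two bonds changed there? For what comes next, charges are IAO charges and bond orders are Wiberg bond orders in the IAO basis, at B3LYP-D3(BJ)/def2-SVP. The calculation finds a bond order of 0.64 for C2-H7 at the transition state and a bond order of 0.22 for C7-H7. On progress, the two forming and breaking bonds have made 78% of their change in bond order on average. As for the sequence, C7-H7 and C2-H7 are about equally far along at the transition state, and the path runs in one stage. The neighbouring ring bonds show a bond order of 1.20 for C2-C1 at the transition state and a bond order of 1.34 for C1-N4. The carbon that gives up the hydrogen goes from a charge of -0.33 e on C7 at the reactant end of the path to a charge of -0.48 e on C7 at the transition state. The hydrogen itself goes from a charge of 0.13 e on H7 at the reactant end of the path to a charge of 0.25 e on H7 at the transition state.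

What does this cost? A word on convention: barriers are counted from the minimum at the reactant end of the path; unless something else is named they are given in electronic energy, in the gas phase, at M06-2X/def2-TZVP//B3LYP-D3(BJ)/def2-SVP. The calculation gives a barrier of 79.3 kcal/mol in electronic energy above the minimum at the reactant end of the path at M06-2X/def2-TZVP//B3LYP-D3(BJ)/def2-SVP in the gas phase. For the step as a whole it gives a reaction energy of 75.8 kcal/mol in electronic energy between the minima at the two ends of the path at M06-2X/def2-TZVP//B3LYP-D3(BJ)/def2-SVP in the gas phase. Across the methods tried, the same saddle point gives a barrier in electronic energy above the minimum at the reactant end of the path in the gas phase of 80.3 kcal/mol at B3LYP-D3(BJ)/def2-SVP, 78.1 kcal/mol at ωB97M-V/def2-TZVP and 79.3 kcal/mol at M06-2X/def2-TZVP.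

That leaves the guesses, one at a time. On the new bond, the blind forecast of 1.32 Å for C2-H7 at the transition state came out 0.14 Å too long, which counts as a hit. On the old bond, the forecast of 1.42 Å for C7-H7 came out 0.15 Å too short, which counts as a hit. On the place of the saddle point along the path, the blind forecast that the transition state would be late holds: the saddle point is late. On the height of the climb, the blind forecast of 75.0 kcal/mol for the barrier in electronic energy above the minimum at the reactant end of the path at M06-2X/def2-TZVP//B3LYP-D3(BJ)/def2-SVP in the gas phase came out 4.3 kcal/mol too low.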